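The question: in `CC(C)[C:1](/[CH:5]=[CH:7]\[CH:4]=[CH:8]\C)=[C:3]=O>>CC(C)[C:1]1=[CH:5][CH:7]=[CH:4][C@@H:8](C)[C:3]1=O`, which bonds have to be made and broken, and how high is the barrier of the step? The step drawn here, read from left to right, is a six-electron ring closure of a dienylketene to a cyclohexa-2,4-dienone.

C3-C8 is the one bond to be made, and no bond has to be broken. The reactant is a ketene: C3 carries the oxygen by a double bond and is doubly bonded to C1 as well. C1 also bears an isopropyl group and a chain of four carbons, C5, C7, C4 and C8, with double bonds between C5 and C7 and between C4 and C8. C8, the end of that chain, bears a methyl group and one hydrogen. C3-C1 drops to a single bond. C5-C7 drops to a single bond. C4-C8 drops to a single bond. C1-C5 rises to a double bond. C7-C4 rises to a double bond. New in the product is a six-membered carbon ring, closed by C3-C8: C3 is now a ketone carbon, and C8 is a stereocentre bearing the methyl group and the hydrogen.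

Counted from the reactant at its lowest located minimum: electronic energies, gas phase, geometries from B3LYP-D3(BJ)/def2-SVP throughout. This step's barrier is 9.1 kcal/mol at B3LYP-D3(BJ)/def2-SVP and 12.2 kcal/mol at ωB97M-V/def2-TZVP: it moves by +3.1 kcal/mol. For that change the class's median is +2.8 kcal/mol over 115 steps computed alike; eight of ten lie between +2.0 kcal/mol and +3.5 kcal/mol; this step lies inside that span. Take the barrier at B3LYP-D3(BJ)/def2-SVP of a next step computed alike and add the median of its class; the barrier at ωB97M-V/def2-TZVP should lie within 0.8 kcal/mol of that: of the steps counted, eight of ten or more bear that out. This step's own two misses: 3.1 kcal/mol with nothing added, 0.3 kcal/mol with the median added (11.9 kcal/mol against 12.2 kcal/mol); the second is within the allowance. This step is itself among the 115 steps counted.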